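I start with the two molecules as drawn. One is `Cl[C:4]1=[CH:5]C[CH:7]=[CH:6]1`, a five-membered ring with a chlorine on C4. C4 is double-bonded to C5 and C6 is double-bonded to C7, so C5 and C7 are the two ends of the diene. C5 stands right next to the chlorine-bearing carbon. C7 is bonded to C6, and C6 to C4. A methylene group links C5 and C7. The other molecule is `C/[N:8]=[CH:3]/c1cccnc1`. Its nitrogen N8 carries a methyl group. Its carbon C3 carries a pyridyl ring. C3 and N8 are double-bonded.

Now the fork. The imine adds across the diene ends, and two bonds form on every path. On the para paths C7-C3 forms and C5-N8 forms. On the meta paths C5-C3 forms and C7-N8 forms. Either way C3-N8 drops to a single bond. In the ring, C4-C6 rises to a double bond, and C4-C5 and C6-C7 each drop to a single bond. Each regiochemistry comes in an endo and an exo form. That makes four paths and four products: exo para `CN1[C@H](c2cccnc2)[C@H]2C=C(Cl)[C@@H]1C2`, endo meta `CN1[C@@H]2C=C(Cl)[C@@H](C2)[C@@H]1c1cccnc1`, exo meta `CN1[C@H]2C=C(Cl)[C@H](C2)[C@@H]1c1cccnc1` and endo para `CN1[C@@H]2C[C@@H](C=C2Cl)[C@H]1c1cccnc1`.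

What would one guess from these structures alone? The forecaster reasoned that the imine was polarised, with C3 as its electron-poor end. It reasoned that chlorine on C4 would act as a weak pi donor toward C5. The forecaster expected that C5 would then pair best with C3, so both meta paths should lie below both para paths. The forecaster argued that the para paths would join electron-rich C5 to electron-rich N8, a mismatch that should raise their barriers. The forecaster expected that contact of the pyridyl ring with the diene would count for endo. The endo path should lie slightly below the exo path in each pair.

What follows is electronic energy at ωB97M-V/def2-TZVP on geometries from B3LYP-D3(BJ)/def2-SVP in the gas phase, with each barrier counted from the separated molecules, wherever nothing else is named. The blind forecast that the barriers would rise in the order the endo meta path, the exo meta path, the endo para path and the exo para path does not hold: in rising order of the barrier in electronic energy above the separated molecules at ωB97M-V/def2-TZVP//B3LYP-D3(BJ)/def2-SVP in the gas phase: the exo meta path, 22.2 kcal/mol, and the exo para path, 23.1 kcal/mol, about the same; the endo meta path, 25.0 kcal/mol, and the endo para path, 25.9 kcal/mol, about the same.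

I take the two exo paths now. The barrier in electronic energy above the separated molecules at ωB97M-V/def2-TZVP//B3LYP-D3(BJ)/def2-SVP in the gas phase of the exo para path and that of the exo meta path lie 0.9 kcal/mol apart, which counts as about the same. The exo meta path and the exo para path lie too close to name a winner. Next, each endo path against the exo meta path. The barrier in electronic energy above the separated molecules at ωB97M-V/def2-TZVP//B3LYP-D3(BJ)/def2-SVP in the gas phase of the endo meta path lies 2.8 kcal/mol above that of the exo meta path. The barrier in electronic energy above the separated molecules at ωB97M-V/def2-TZVP//B3LYP-D3(BJ)/def2-SVP in the gas phase of the endo para path lies 3.7 kcal/mol above that of the exo meta path.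

Now I look inside the transition states. In each one the reacting atoms form a ring of six atoms. The charges are IAO charges and the bond orders are of Wiberg's kind, in the IAO basis, at B3LYP-D3(BJ)/def2-SVP. With that settled, I place each transition state on its path. The transition state is central in all four paths. Then I go bond by bond, one path at a time, beginning with the exo para path. C7-C3 has made 39% of its change in bond order at the transition state of the exo para path, and C5-N8 has made 49% of its change in bond order. The endo meta path comes next. C5-C3 has made 32% of its change in bond order at the transition state of the endo meta path, and C7-N8 has made 58% of its change in bond order. I can commit to one statement here: at the transition state of the endo meta path, C5-C3 is less advanced than C7-N8. Now the exo meta path. C5-C3 has made 42% of its change in bond order at the transition state of the exo meta path, and C7-N8 has made 48% of its change in bond order. The endo para path remains. C7-C3 has made 38% of its change in bond order at the transition state of the endo para path, and C5-N8 has made 52% of its change in bond order.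

That leaves the products, each set against the two starting molecules. In rising order of the reaction energy in electronic energy between the separate, relaxed molecules of the two sides at ωB97M-V/def2-TZVP//B3LYP-D3(BJ)/def2-SVP in the gas phase: the exo para path, -17.9 kcal/mol, and the exo meta path, -17.6 kcal/mol, about the same; the endo para path, -15.9 kcal/mol, and the endo meta path, -15.8 kcal/mol, about the same. Does the reaction energy go along with the barrier here? Among the four paths, in every pair that differs in both, the lower barrier in electronic energy above the separated molecules at ωB97M-V/def2-TZVP//B3LYP-D3(BJ)/def2-SVP in the gas phase goes with the lower reaction energy between the separate, relaxed molecules of the two sides.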